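Let us start with what is drawn. In `CC(=O)[CH:2]=[N+:8]=[N-:9]` the carbon C2 carries an acetyl group and a hydrogen, and it is joined to N8, which is joined to the terminal N9. In `CCO[C:5](C)=[CH2:3]` the carbon C5 carries an ethoxy group and a methyl group, while C3 is a plain methylene end. The product `CCO[C@@:5]1(C)[N:9]=[N:8][C@H:2](C(C)=O)[CH2:3]1` is a ring of five atoms. The new bonds are C2-C3 and N9-C5, and C3-C5 drops to a single bond, as does C2-N8.

How high is the climb, judged from the structures alone? The forecaster reasoned that the acetyl group makes the diazo compound the electron-poor partner. It reasoned that the ethoxy group pushes density onto C3, so that the two partners should be well paired. The forecaster thought that the methyl and ethoxy groups on C5 would add something to the barrier. The forecaster also reasoned that two pi bonds are traded for two sigma bonds, so the step should release a good deal of energy.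

Now we need numbers, and a convention for them: the level is ωB97M-V/def2-TZVP//B3LYP-D3(BJ)/def2-SVP in the gas phase and the energies are given in electronic energy, unless something else is named; a barrier is counted from the separated molecules. For the saddle point with its ring of five reacting atoms the calculation gives a barrier in electronic energy above the separated molecules at ωB97M-V/def2-TZVP//B3LYP-D3(BJ)/def2-SVP in the gas phase that comes to 27.1 kcal/mol. On the barrier, then: the blind forecast of 15.0 kcal/mol for the barrier in electronic energy above the separated molecules at ωB97M-V/def2-TZVP//B3LYP-D3(BJ)/def2-SVP in the gas phase lies 12.1 kcal/mol under the calculated value. Across the whole step we have a -28.9 kcal/mol reaction energy in electronic energy between the separate, relaxed molecules of the two sides at ωB97M-V/def2-TZVP//B3LYP-D3(BJ)/def2-SVP in the gas phase. The blind forecast of -33.0 kcal/mol for the reaction energy in electronic energy between the separate, relaxed molecules of the two sides at ωB97M-V/def2-TZVP//B3LYP-D3(BJ)/def2-SVP in the gas phase lies 4.1 kcal/mol under the calculated value.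

The same saddle point can be quoted in other kinds of energy. Zero-point energy is the vibrational energy that a molecule keeps even in its lowest state. With it we write down a barrier in electronic energy with zero-point energy above the separated molecules at ωB97M-V/def2-TZVP//B3LYP-D3(BJ)/def2-SVP in the gas phase that comes to 28.2 kcal/mol. Next on the board is a barrier in enthalpy above the separated molecules at ωB97M-V/def2-TZVP//B3LYP-D3(BJ)/def2-SVP in the gas phase that comes to 27.7 kcal/mol. Then comes a barrier in free energy (harmonic, 1 atm) above the separated molecules at ωB97M-V/def2-TZVP//B3LYP-D3(BJ)/def2-SVP in the gas phase that comes to 41.0 kcal/mol. Treating the low modes differently, we get a barrier in free energy (low modes after Grimme, 1 atm) above the separated molecules at ωB97M-V/def2-TZVP//B3LYP-D3(BJ)/def2-SVP in the gas phase that comes to 41.8 kcal/mol. Changing the standard state as well, we arrive at a barrier in free energy (low modes after Grimme, 1 M) above the separated molecules at ωB97M-V/def2-TZVP//B3LYP-D3(BJ)/def2-SVP in the gas phase that comes to 39.9 kcal/mol.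

What remains is the starting point of the count. The two partners can form a complex on the way in, and from there we find a barrier in electronic energy above the complex of the two partners at ωB97M-V/def2-TZVP//B3LYP-D3(BJ)/def2-SVP in the gas phase that comes to 29.0 kcal/mol. In free energy the same starting point yields a barrier in free energy (harmonic, 1 atm) above the complex of the two partners at ωB97M-V/def2-TZVP//B3LYP-D3(BJ)/def2-SVP in the gas phase that comes to 31.7 kcal/mol.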